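Notes to self on the ring closure of `C/[CH:7]=[C:1](/O)[CH:4]=[C:6]=O` to `C[CH:7]1[C:6](=O)[CH:4]=[C:1]1O`.

What sits where, read straight off the drawing. C7 carries a methyl group and one hydrogen and is doubly bonded to C1. C1 carries the hydroxy group and is singly bonded to C4. C4 has one hydrogen and is doubly bonded to C6, and C6 is the ketene carbon, doubly bonded to its oxygen as well. The reacting chain is four carbons, with C7 and C6 as its two ends.

In the product those ends are joined, so a ring of four atoms closes. C7-C6 forms as the only new bond, and nothing is broken outright. C1-C7 drops to a single bond. C1-C4 rises to a double bond. C4-C6 drops to a single bond. The oxygen on C6 stays doubly bonded and becomes the ring carbonyl, the hydroxy group ends up on the ring double bond, and the methyl group sits on the saturated ring carbon C7.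

Now the expectations from the structures alone. The forecaster reasoned that the hydroxy group should tip the balance neither way. The forecaster thought that the methyl group on the twisting end would add something to the barrier. The forecaster held that the ketene carbon is a willing end for the new bond, and it reasoned that the closure should release energy. The forecaster judged that the saddle point would be central, arguing that the ends should already have come closer there while the double bonds are partway reorganised. With a single bonding event, it expected one continuous stage and no intermediate.

Conventions, so I can read this later: barriers are counted from the minimum at the reactant end of the path; unless something else is named they are given in electronic energy, in the gas phase, at B3LYP-D3(BJ)/def2-SVP. Also, by bond order is meant the Wiberg bond order in the IAO basis, by charge the IAO charge.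

Walking the path from the open end, the thing to watch is the gap between the two chain ends. On the way up, 27% into the stretch of the path in which the bonds change, the electronic energy at B3LYP-D3(BJ)/def2-SVP in the gas phase stands at 19.6 kcal/mol above the minimum at the reactant end of the path; C7-C6 is 2.33 Å long (bond order 0.22).

Where is the top? The calculation gives a barrier of 22.6 kcal/mol in electronic energy above the minimum at the reactant end of the path at B3LYP-D3(BJ)/def2-SVP in the gas phase. A single point on the same geometry gives a barrier of 24.1 kcal/mol in electronic energy above the minimum at the reactant end of the path at ωB97M-V/def2-TZVP//B3LYP-D3(BJ)/def2-SVP in the gas phase. On the height, the blind forecast of 22.0 kcal/mol for the barrier in electronic energy above the minimum at the reactant end of the path at B3LYP-D3(BJ)/def2-SVP in the gas phase came out 0.6 kcal/mol too low, which counts as a hit.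

As for its place on the path, the transition state comes at 47% of the stretch of the path in which the bonds change. On that question, the blind forecast that the transition state would be central holds: judged by how far the bond changes have come, the transition state is central.

Past the top, keep looking at the same pair of carbons. On the product side, 72% into the stretch of the path in which the bonds change, the electronic energy at B3LYP-D3(BJ)/def2-SVP in the gas phase stands at 16.7 kcal/mol above the minimum at the reactant end of the path; C7-C6 is 1.89 Å long (bond order 0.65).

Last question: how many stages does the path have? On that, the blind forecast that the path would run in one stage holds: the path has a single stage.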